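`CC1(C)C[C@H:7]2[CH:8]=[N:4][C@:3]1(C)[N:6]=[N:5]2>>CC1(C)C[CH:7]=[CH:8][N:4]=[C:3]1C.[N:5]#[N:6]`

`CS[C@@]1(C)C[C@H:7]2[CH:8]=[N:4][C@:3]1(C)[N:6]=[N:5]2>>CS[C@@]1(C)C[CH:7]=[CH:8][N:4]=[C:3]1C.[N:5]#[N:6]`

Taken from left to right as drawn, each of the two reactions is a retro-Diels-Alder loss of dinitrogen from the bridged adduct of an azine and an alkene or allene.

The single change between the two structures is one substituent: the methyl member carries two methyl groups on a quaternary ring carbon, and in the methylthio member one of these is replaced by a methylthio group, bonded through sulfur. The left-hand side of each reaction is one bridged bicyclic molecule. Its bridgeheads, C3 and C7, are linked by three bridges: N6-N5 with a double bond, N4 and C8 with a double bond C8-N4, and a two-carbon bridge made up of the quaternary carbon and a methylene carbon. The right-hand side holds two molecules: dinitrogen and a six-membered ring with one nitrogen atom. N5 and N6 form the dinitrogen; the other labelled atoms belong to the ring. The C3-N6 and N5-C7 bonds are gone, and no pair of atoms unbonded on the left is bonded on the right. N6-N5 becomes a triple bond, C3-N4 rises to a double bond, C7-C8 rises to a double bond, and C8-N4 drops to a single bond. On both sides, the changed group stands on the quaternary carbon, next to C3, an atom whose bonds change.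

Reaction energies are ranked with their signs, the more negative being the lower, and not ranked at 1.0 kcal/mol or less apart; only the level changes; the reaction energies stay electronic and in the gas phase; either member's reaction energy is a difference between the separate, relaxed molecules of the two sides: right-hand side less left-hand side; at neither level is a structure relaxed again: reactants and products stand as optimised at B3LYP-D3(BJ)/def2-SVP. For the reaction energy at M06-2X/def2-TZVP the calculation returns -37.3 kcal/mol for the methyl member and -39.9 kcal/mol for the methylthio member; the difference comes to 2.6 kcal/mol, and the lower value belongs to the methylthio member. The reaction energies at ωB97M-V/def2-TZVP are -35.0 kcal/mol (the methyl member) and -37.3 kcal/mol (the methylthio member), so that the methylthio member lies 2.3 kcal/mol lower. The difference, the methylthio member's reaction energy less the methyl member's, is what a formal exchange would cost or give: the methylthio member's reaction forwards together with the methyl member's backwards. Between M06-2X/def2-TZVP and ωB97M-V/def2-TZVP the shifts in reaction energy are +2.3 kcal/mol for the methyl member, +2.6 kcal/mol for the methylthio member; that takes the difference from -2.6 kcal/mol to -2.3 kcal/mol: a change of 0.3 kcal/mol. In this class, where 416 pairs of 385 reactions are counted, this change of level shifts a reaction energy by 2.0 kcal/mol and the difference within a pair by 0.2 kcal/mol, median sizes; in eight pairs out of ten the difference changes by at most 0.3 kcal/mol; a lower member can be named at M06-2X/def2-TZVP in 201 pairs: at ωB97M-V/def2-TZVP the same member is lower in 183, the other in none, and the call is too close in 18; the pairs counted for the class include this pair. On a further pair from this class, take the difference as it stands at M06-2X/def2-TZVP and use that value at ωB97M-V/def2-TZVP: eight pairs out of ten stay within 0.3 kcal/mol; the lower member stays the lower in 183 of 201 pairs that can be ranked; for a single reaction energy the median shift is 2.0 kcal/mol: at least twice a difference's 0.2 kcal/mol; the 0.3 kcal/mol reflects how the differences scatter, not how accurate either level is. For this pair the rule is off by 0.3 kcal/mol, a miss within the 0.3 kcal/mol that covers eight pairs in ten; at M06-2X/def2-TZVP as at ωB97M-V/def2-TZVP, the lower reaction energy belongs to the methylthio member.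

How often such an estimate holds was counted on some computed cases of the class; for further cases it may hold less often.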